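`CC(=O)[N-:4]/[N+:5](C)=[N:7]/C(F)F.Cl[C:8]#[CH:3]>>CC(=O)[N:4]1[N:5](C)[N:7](C(F)F)[C:8](Cl)=[CH:3]1` (the chloro member) and `CC(=O)[N-:4]/[N+:5](C)=[N:7]/C(F)F.FC(F)(F)[C:8]#[CH:3]>>CC(=O)[N:4]1[N:5](C)[N:7](C(F)F)[C:8](C(F)(F)F)=[CH:3]1` (the trifluoromethyl member).

One class holds both reactions shown: taken from left to right as drawn, either one is a 1,3-dipolar cycloaddition of an azimine to an alkyne.

Same in both: the left-hand side has the azimine `CC(=O)[N-:4]/[N+:5](C)=[N:7]/C(F)F`, where N4 carries the acetyl group and a formal negative charge, N5 the methyl group and a formal positive charge, and N7 the difluoromethyl group. Its partner is a terminal alkyne, C8 triple-bonded to C3, with hydrogen on C3. For the chloro member that is `Cl[C:8]#[CH:3]`, for the trifluoromethyl member `FC(F)(F)[C:8]#[CH:3]`. The right-hand side is one molecule each: `CC(=O)[N:4]1[N:5](C)[N:7](C(F)F)[C:8](Cl)=[CH:3]1` for the chloro member, `CC(=O)[N:4]1[N:5](C)[N:7](C(F)F)[C:8](C(F)(F)F)=[CH:3]1` for the trifluoromethyl member, a five-membered ring of N4, N5, N7, C8 and C3. New on the right, in both: N7-C8 and N4-C3, two bonds that the left-hand side lacks. No bond is gone outright. N7-N5 drops to a single bond, C8-C3 goes from triple to double, and the formal charges on N4 and N5 are absent on the right. The one changed group is the substituent on C8: a chlorine atom in the chloro member, a trifluoromethyl group in the trifluoromethyl member. It sits directly on C8 on both sides, so on an atom whose bonds change: on the left at one end of the triple bond, on the right on the ring carbon bonded to N7 and double-bonded to C3. In the trifluoromethyl member the group's own carbon is the atom attached to C8, with the three fluorines on that carbon.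

A difference of 1.0 kcal/mol or less is too close to call; above that, the lower reaction energy is the more negative or less positive one; neither kind of energy has structures of its own: structures and harmonic frequencies are those of B3LYP-D3(BJ)/def2-SVP; a reaction energy is, for both members, the difference between the separate, relaxed molecules of the two sides, left-hand side subtracted from right-hand side; the level B3LYP-D3(BJ)/def2-SVP and the gas phase are common to the four reaction energies; each free energy is that of ideal gases at 1 atm and 298.15 K; a product that is one molecule has less free motion than the two reactants had, and only the free energy counts that loss of entropy.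

The reaction energies in electronic energy are -71.0 kcal/mol (the chloro member) and -76.4 kcal/mol (the trifluoromethyl member); the difference comes to 5.4 kcal/mol, and the lower value belongs to the trifluoromethyl member.

The chloro member has a reaction energy of -54.6 kcal/mol in free energy, the trifluoromethyl member one of -59.3 kcal/mol: a difference of 4.7 kcal/mol, and the trifluoromethyl member lies lower.

On paper, the trifluoromethyl member's reaction forwards and the chloro member's backwards add up to an exchange, whose energy is the trifluoromethyl member's reaction energy less the chloro member's.

The chloro member's reaction energy shifts by +16.4 kcal/mol between electronic energy and free energy; the trifluoromethyl member's shifts by +17.1 kcal/mol; the difference reads -5.4 kcal/mol in electronic energy and -4.7 kcal/mol in free energy and so changes by 0.7 kcal/mol.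

Within the class (570 counted pairs from 377 reactions), the median shift of a reaction energy is 17.1 kcal/mol in size, the median change of a difference 0.7 kcal/mol; eight in ten differences change by 1.3 kcal/mol or less; ranking is possible in electronic energy for 447 pairs: in free energy the ranking comes out the same in 418, opposite in 1, too close to call in 28; this pair is part of that count.

In the case of one more pair from this class, take the difference as it stands in electronic energy and use that value in free energy: eight pairs out of ten stay within 1.3 kcal/mol; the ranking is kept in 418 of 447 ranked pairs; one reaction energy alone shifts by 17.1 kcal/mol in the median, at least double the 0.7 kcal/mol of a difference; the accuracy of the harmonic treatment is not what these counts test.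

For this pair the rule is off by 0.7 kcal/mol, a miss within the 1.3 kcal/mol that covers eight pairs in ten; in electronic energy as in free energy, the lower reaction energy belongs to the trifluoromethyl member.

How often such an estimate holds was counted on some computed cases of the class; for further cases it may hold less often.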